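What does this step do to its two molecules, and how far is the barrier of a step like it corrected?

Begin with the drawing, `C[CH:6]=[CH2:5].N[CH:2](O)[CH3:4]>>N[C:2](O)=[CH2:4].C[CH2:6][CH3:5]`: propene, whose C6 carries a methyl group and whose C5 is a methylene end, meets an amino alcohol, whose C2 carries an amino group, a hydroxyl group and H2, and is joined to the methyl carbon C4, which carries H4.

Two carbon-hydrogen bonds form, two carbon-hydrogen bonds break, a carbon-carbon single bond becomes a double bond and a carbon-carbon double bond becomes a single bond: this step and the other members of its class, steps that start from two molecules, taken from a public data set and computed anew, share this pattern of bonds.

Of a structure only the changing bonds, and which of them have an atom in common, decide on membership; 10 non-hydrogen atoms is the largest member's size.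

The two hydrogens that take part sit on neighbouring carbons of the amino alcohol, and both of their bonds are lost: H2-C2 breaks, and H4-C4 breaks in the same step. On the propene side, C6-H2 forms at the carbon bearing the methyl group, and C5-H4 forms at the methylene end. At the saddle point the reacting atoms form a ring of six atoms: C2, C4, H4, C5, C6 and H2. The products are an enol, in which C2-C4 rises to a double bond, with C2 bearing the amino and hydroxyl groups and C4 now a methylene end, and propane, in which C6-C5 drops to a single bond.

In this class two molecules meet at the saddle point; its barriers here are measured from the separated molecules, at B3LYP-D3(BJ)/def2-SVP, gas phase, on that level's own geometries and harmonic frequencies.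

No vibration is ever at rest; what all of them keep at absolute zero is the zero-point energy, and its change enters the barrier.

A correction of -3.4 kcal/mol leads from this step's barrier of 44.1 kcal/mol in electronic energy to 40.7 kcal/mol with zero-point energy.

Over 74 counted steps of the class: a median correction of -3.3 kcal/mol, -4.0 kcal/mol to -2.7 kcal/mol for four in five; this step's correction lies inside that range.

With only the electronic barrier of a further step in hand: take off 3.3 kcal/mol, keep 0.7 kcal/mol as margin; at least four of five counted steps lay inside.

The rule's answer for this step is 40.8 kcal/mol, the calculated barrier 40.7 kcal/mol; they part by 0.1 kcal/mol: inside the margin. With the geometries unchanged, a better level, ωB97M-V/def2-TZVP, gives this step an electronic barrier of 54.7 kcal/mol.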